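Notes to self on the ring opening of `C#C[c:5]1[cH:9][cH:8][cH:2][o:1]1` to `C#C[C:5]#[C:9][CH2:8][CH:2]=[O:1]`. The forecaster thought first of a furan ring opening coupled to a shift of a hydrogen between neighbouring carbons. What the drawn structures say is plain enough. The starting material is a five-membered ring made of O1, C2, C8, C9 and C5, with an ethynyl group on C5. H9 sits on C9. In the product the ring is gone: C5-O1 breaks, C9-H9 breaks, and C8-H9 forms. C8 ends as a methylene carbon, C5 and C9 are drawn with a triple bond between them, and C2 with O1 is drawn as an aldehyde. With labels: `C#C[c:5]1[o:1][cH:2][cH:8][cH:9]1>>C#C[C:5]#[C:9][CH2:8][CH:2]=[O:1]`.

Now the reasoning toward the barrier. The forecaster reasoned that two strong bonds have to go while the stabilisation of the ring is given up. It reasoned that the new triple bond and the carbonyl group would pay back only beyond the saddle point. The hydrogen was expected to pass through a tight three-centre arrangement while the ring bond stretches, and that should cost a great deal of energy. The forecaster thought the ethynyl group would help somewhat, since C5 should take on carbene-like character that could spread into the neighbouring triple bond. It therefore guessed a barrier slightly under what the unsubstituted ring should need.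

On the geometry, the forecaster argued that the hydrogen shift would become feasible only once the ring bond at C5 has started to give way. The carbon-oxygen bond was therefore expected to be strongly stretched at the saddle point. The migrating hydrogen was expected to sit roughly midway between C9 and C8, with its old bond stretched but still there. The forecaster judged that a ring bond well stretched, a hydrogen midway and product bonds only partly made should mean a central transition state.

Now the calculation, starting with geometry. The reacting atoms form a ring of six atoms at the saddle point. The old bond to hydrogen starts with C9-H9 at 1.09 Å at the reactant end of the path, and the optimised saddle point has C9-H9 at 1.50 Å at the transition state. For this distance, the forecast of 1.35 Å for C9-H9 is 0.15 Å shorter than the calculated value and counts as a hit. The hydrogen's new partner is already near: C9-H9 at the transition state, 1.50 Å, is longer than C8-H9, 1.18 Å. So the hydrogen sits further toward C8 than the roughly midway position that was forecast. For reference I note C8-H9 at 1.11 Å at the product end of the path.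

Next the ring bond. It begins with C5-O1 at 1.37 Å at the reactant end of the path, and the saddle point shows C5-O1 at 1.41 Å at the transition state. The forecast of 2.05 Å for C5-O1 is 0.64 Å longer than the calculated value.

How far has each bond come? A convention for the next numbers: charges are IAO charges and bond orders are Wiberg bond orders in the IAO basis, at B3LYP-D3(BJ)/def2-SVP. For the hydrogen, C9-H9 stands at 75% of its change in bond order at the transition state, and C8-H9 stands at 67% of its change in bond order. For the ring bond, C5-O1 stands at 7% of its change in bond order. The bond orders say it directly: the bond order of C9-H9 at the transition state, 0.24, is smaller than that of C5-O1, 1.00. On the sequence, along the path C5-O1 lags behind C9-H9, and along the path C8-H9 changes before C5-O1. The forecaster's guess that the ring bond would start to give way ahead of the hydrogen shift does not hold. Still, along the path the bonds change in one stage. The uneven progress gives a synchronicity of 0.57 at the transition state. The bonds that only change order are worth a line too: the computed structure has a bond order of 1.52 for C5-C9 at the transition state and a bond order of 1.32 for C2-O1.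

Charges on the moving hydrogen and the carbon it leaves: H9 carries 0.16 e on H9 at the reactant end of the path and then 0.28 e on H9 at the transition state. C9 carries -0.18 e on C9 at the reactant end of the path and then -0.34 e on C9 at the transition state.

Where along the path does the saddle point sit? Averaged, the three forming and breaking bonds have made 50% of their change in bond order on average. As to position, the blind forecast that the transition state would be central holds: this is a central transition state.

Energies last. Convention: unless something else is named, an energy here is an electronic energy at ωB97M-V/def2-TZVP on geometries from B3LYP-D3(BJ)/def2-SVP in the gas phase, and a barrier is counted from the minimum at the reactant end of the path. The two ends of the path are separated by a reaction energy in electronic energy between the minima at the two ends of the path at ωB97M-V/def2-TZVP//B3LYP-D3(BJ)/def2-SVP in the gas phase that comes to 33.2 kcal/mol. The climb to the saddle point comes out as a 90.3 kcal/mol barrier in electronic energy above the minimum at the reactant end of the path at ωB97M-V/def2-TZVP//B3LYP-D3(BJ)/def2-SVP in the gas phase. Against that number, the blind forecast of 69.0 kcal/mol for the barrier in electronic energy above the minimum at the reactant end of the path at ωB97M-V/def2-TZVP//B3LYP-D3(BJ)/def2-SVP in the gas phase lies 21.3 kcal/mol under the calculated value.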